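`CO[C:8](=[CH2:9])[O:3][CH2:6]/[CH:1]=[CH:5]/c1cc(F)cc(F)c1`

A methoxy group sits on C8 and a difluorophenyl ring sits on C5 in `CO[C:8](=[CH2:9])[O:3][CH2:6]/[CH:1]=[CH:5]/c1cc(F)cc(F)c1>>CO[C:8]([CH2:9][C@@H:5](c1cc(F)cc(F)c1)[CH:1]=[CH2:6])=[O:3]`. On the left, C8 also carries O3 and is joined by a double bond to the unsubstituted methylene end C9. O3 links C8 to the methylene carbon C6, and C6 is bonded to C1, which shares a double bond with C5. The atoms C9, C8, O3, C6, C1 and C5 thus form an open chain. On the right, C9 and C5 are bonded, so C5 bears the difluorophenyl ring, a hydrogen, C9 and C1. C9-C5 forms and O3-C6 breaks. C8-O3 rises to a double bond, and C8 with its methoxy group becomes an ester group. C6-C1 rises to a double bond, which gives a vinyl end on C5. C9-C8 drops to a single bond, and C1-C5 drops to a single bond.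

The step drawn here, read from left to right, is a Claisen-type [3,3]-sigmatropic rearrangement of an allyl vinyl or allyl aryl ether, sulfide or amine.

At the saddle point, the reacting atoms form a ring of six atoms, and its shape is a boat, with the atoms lying roughly as in the boat form of cyclohexane. The saddle point and the minima on both sides were optimised at B3LYP-D3(BJ)/def2-SVP in the gas phase. Every other level named below is a single point on those structures. How high is the barrier of this step, and how far does that number differ from one level to the next? What does the reaction energy come to at each level?

The level is B3LYP-D3(BJ)/def2-SVP in the gas phase, the energies are given in electronic energy and a barrier is counted from the reactant at its lowest located minimum, unless something else is named. Three other levels are taken in the order of their names, beginning with the shifts. The first of them drops the suffix from the functional's name and changes the basis set. With B3LYP-D3(BJ)/def2-SVP as the reference, B3LYP/6-31G(d)//B3LYP-D3(BJ)/def2-SVP gives a barrier, counted from the reactant at its lowest located minimum, that is 2.0 kcal/mol higher, in electronic energy in the gas phase. The second changes both the functional and the basis set. With B3LYP-D3(BJ)/def2-SVP as the reference, M06-2X/6-311+G(d,p)//B3LYP-D3(BJ)/def2-SVP gives a barrier, counted from the reactant at its lowest located minimum, that is 6.2 kcal/mol higher, in electronic energy in the gas phase. The third keeps the basis set of the reference and changes the functional. With B3LYP-D3(BJ)/def2-SVP as the reference, ωB97X-D/def2-SVP//B3LYP-D3(BJ)/def2-SVP gives a barrier, counted from the reactant at its lowest located minimum, that is 7.0 kcal/mol higher, in electronic energy in the gas phase.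

The barriers themselves come next, in the same order of levels. In the calculation, the reference level gives the step a 20.8 kcal/mol barrier above the reactant at its lowest located minimum, in electronic energy at B3LYP-D3(BJ)/def2-SVP in the gas phase. The first single point gives a 22.8 kcal/mol barrier above the reactant at its lowest located minimum, in electronic energy at B3LYP/6-31G(d)//B3LYP-D3(BJ)/def2-SVP in the gas phase. The second single point gives a 27.0 kcal/mol barrier above the reactant at its lowest located minimum, in electronic energy at M06-2X/6-311+G(d,p)//B3LYP-D3(BJ)/def2-SVP in the gas phase. The third single point gives a 27.8 kcal/mol barrier above the reactant at its lowest located minimum, in electronic energy at ωB97X-D/def2-SVP//B3LYP-D3(BJ)/def2-SVP in the gas phase.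

The other end of the path is the product, in which the ester group and the vinyl end are in place. Its energy relative to the reactant is a separate question from the barrier, and the levels keep their order here. The reference level gives a reaction energy that comes to -30.4 kcal/mol between the reactant and the product, each at its lowest located minimum, in electronic energy at B3LYP-D3(BJ)/def2-SVP in the gas phase. The first single point gives a reaction energy that comes to -27.0 kcal/mol between the reactant and the product, each at its lowest located minimum, in electronic energy at B3LYP/6-31G(d)//B3LYP-D3(BJ)/def2-SVP in the gas phase. The second single point gives a reaction energy that comes to -30.9 kcal/mol between the reactant and the product, each at its lowest located minimum, in electronic energy at M06-2X/6-311+G(d,p)//B3LYP-D3(BJ)/def2-SVP in the gas phase. The third single point gives a reaction energy that comes to -33.1 kcal/mol between the reactant and the product, each at its lowest located minimum, in electronic energy at ωB97X-D/def2-SVP//B3LYP-D3(BJ)/def2-SVP in the gas phase.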